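`[H]/N=[C:3](\C)[C:9](C)(C)/[N:6]=[CH:4]\C`

A: Start with the reactant as drawn. C3 carries a methyl group and a double bond to a nitrogen bearing hydrogen. C9 carries two methyl groups and is joined to C3 and N6. N6 has a double bond to C4, and C4 bears a hydrogen and a methyl group.

B: And the step itself?

A: It is `[H]/N=[C:3](\C)[C:9](C)(C)/[N:6]=[CH:4]\C>>[H]/N=[C:3](C)/[N+:6](=[CH:4]/C)[C-:9](C)C`. C3-N6 forms and C9-C3 breaks, so C3 moves from C9 to N6. As drawn, N6 ends with a positive charge and C9 with a negative one.

B: What would one expect from the structures alone?

A: The forecaster reasoned that a carbanion beside an iminium nitrogen would be a high-energy arrangement, mistakenly seeing no group to delocalise the charge, which in this azomethine ylide is shared between C9 and C4. The forecaster concluded that the step would be strongly uphill and that the transition state should lie late.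

B: And the two bonds?

A: The forecaster pictured C3 bridging C9 and N6, and expected the two bond changes to be coupled. It reasoned that neither change would clearly lead, and that the path would run in one stage through a single transition state.

B: And the barrier?

A: The forecaster argued that the barrier would come from breaking a carbon-carbon single bond while charges separate, and that the lone pair on N6 would give limited help.

B: Then let us follow the path.

A: The level is B3LYP-D3(BJ)/def2-SVP in the gas phase and the energies are given in electronic energy, unless something else is named; a barrier is counted from the minimum at the reactant end of the path. By bond order is meant the Wiberg bond order in the IAO basis.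

B: Where do C3-N6 and C9-C3 stand at a point near the start of the stretch?

A: At 3% of the stretch of the path in which the bonds change the electronic energy at B3LYP-D3(BJ)/def2-SVP in the gas phase is 24.3 kcal/mol above the minimum at the reactant end of the path, with C3-N6 at 2.07 Å (bond order 0.08), C9-C3 at 1.58 Å (0.89).

B: Where does the transition state lie?

A: The transition state comes at 47% of the stretch of the path in which the bonds change. The calculation gives a barrier in electronic energy above the minimum at the reactant end of the path at B3LYP-D3(BJ)/def2-SVP in the gas phase that comes to 58.9 kcal/mol. Beside it stands a barrier in electronic energy above the minimum at the reactant end of the path at ωB97M-V/def2-TZVP//B3LYP-D3(BJ)/def2-SVP in the gas phase that comes to 64.7 kcal/mol. On the height of the climb, the blind forecast of 55.0 kcal/mol for the barrier in electronic energy above the minimum at the reactant end of the path at B3LYP-D3(BJ)/def2-SVP in the gas phase lies 3.9 kcal/mol under the calculated value. The blind forecast that the transition state would be late holds: judged by how far the bond changes have come, the transition state is late.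

B: How far has each bond come at the transition state?

A: At the transition state, C9-C3 is less advanced than C3-N6. C3-N6 is half changed at 36% of the stretch of the path in which the bonds change, and C9-C3 is half changed at 50% of that stretch. Regarding the sequence of the two bonds, the blind forecast that the two bonds would change together along the path has the numbers leaning against it: they put C3-N6 ahead, though not by enough on every measure for a firm call. As for the form of the path, the forecast that the path would run in one stage holds: the path runs in one stage.

B: Look at C3-N6 and C9-C3 again. Where do they stand now?

A: At 76% of the stretch of the path in which the bonds change the electronic energy at B3LYP-D3(BJ)/def2-SVP in the gas phase is 48.8 kcal/mol above the minimum at the reactant end of the path, with C3-N6 at 1.46 Å (bond order 0.90), C9-C3 at 2.16 Å (0.15). At 76% of that stretch the path is not yet at its end: the energy there lies 15.1 kcal/mol above the minimum at the product end of the path. The calculation gives a reaction energy of 33.7 kcal/mol in electronic energy between the minima at the two ends of the path at B3LYP-D3(BJ)/def2-SVP in the gas phase.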